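In `CC(C)C[C:2](=O)[C:4]1(C)[CH:6]=[CH:3][CH:5]=[CH:7]1` the ring carbon C4 carries a methyl group and an acyl group, whose carbonyl carbon C2 bears an isobutyl group. The ring is five-membered and holds two carbon-carbon double bonds. C4 is joined to the ring carbons C6 and C7, and each of these carries one hydrogen. The step as drawn is `CC(C)C[C:2](=O)[C@:4]1(C)[CH:6]=[CH:3][CH:5]=[CH:7]1>>CC(C)C[C:2](=O)[C@H:6]1[C:4](C)=[CH:7][CH:5]=[CH:3]1`. The step drawn here, read from left to right, is a [1,5]-sigmatropic shift of an acyl group around a cyclopentadiene ring. C2-C4 breaks and C2-C6 forms. C4-C7 rises to a double bond and C3-C5 rises to a double bond, while C6-C3 drops to a single bond and C5-C7 drops to a single bond. In the product C4 carries the methyl group, and C6 carries the acyl group and one hydrogen.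

The forecaster reasoned that the carbonyl pi system could overlap with the diene as C2 bridged C4 and C6. The forecaster reasoned that this overlap would spare the migrating carbon a purely pentacoordinate passage. The forecaster expected the isobutyl group to have only a mild effect on the barrier. The forecaster expected the product to be the more stable isomer. The forecaster reasoned that the methyl group on a ring alkene carbon would give a more substituted double bond, and that C6 would carry only hydrogen and the acyl group.

For every energy that comes next, barriers are counted from the reactant at its lowest located minimum; unless something else is named they are given in electronic energy, in the gas phase, at ωB97M-V/def2-TZVP//B3LYP-D3(BJ)/def2-SVP. In the calculation the step has a barrier in electronic energy above the reactant at its lowest located minimum at ωB97M-V/def2-TZVP//B3LYP-D3(BJ)/def2-SVP in the gas phase that comes to 21.7 kcal/mol. The blind forecast of 24.0 kcal/mol for the barrier in electronic energy above the reactant at its lowest located minimum at ωB97M-V/def2-TZVP//B3LYP-D3(BJ)/def2-SVP in the gas phase came out 2.3 kcal/mol too high.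

Zero-point energy is the vibrational energy that a molecule keeps even in its lowest vibrational level. With this term the step has a barrier in electronic energy with zero-point energy above the reactant at its lowest located minimum at ωB97M-V/def2-TZVP//B3LYP-D3(BJ)/def2-SVP in the gas phase that comes to 20.9 kcal/mol. Enthalpy brings a barrier in enthalpy above the reactant at its lowest located minimum at ωB97M-V/def2-TZVP//B3LYP-D3(BJ)/def2-SVP in the gas phase that comes to 20.6 kcal/mol. The next kind of energy gives a barrier in free energy (harmonic, 1 atm) above the reactant at its lowest located minimum at ωB97M-V/def2-TZVP//B3LYP-D3(BJ)/def2-SVP in the gas phase that comes to 22.0 kcal/mol. The low-mode treatment gives a barrier in free energy (low modes after Grimme, 1 atm) above the reactant at its lowest located minimum at ωB97M-V/def2-TZVP//B3LYP-D3(BJ)/def2-SVP in the gas phase that comes to 21.5 kcal/mol. A change of standard state gives a barrier in free energy (harmonic, 1 M) above the reactant at its lowest located minimum at ωB97M-V/def2-TZVP//B3LYP-D3(BJ)/def2-SVP in the gas phase that comes to 22.0 kcal/mol. With both changes the step has a barrier in free energy (low modes after Grimme, 1 M) above the reactant at its lowest located minimum at ωB97M-V/def2-TZVP//B3LYP-D3(BJ)/def2-SVP in the gas phase that comes to 21.5 kcal/mol.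

The count can also start at another point, which gives a barrier in electronic energy above the minimum at the reactant end of the path at ωB97M-V/def2-TZVP//B3LYP-D3(BJ)/def2-SVP in the gas phase that comes to 21.7 kcal/mol.

Where the step leads comes next. The step ends with a reaction energy of -2.3 kcal/mol in electronic energy between the separate, relaxed molecules of the two sides at ωB97M-V/def2-TZVP//B3LYP-D3(BJ)/def2-SVP in the gas phase. The blind forecast of -4.0 kcal/mol for the reaction energy in electronic energy between the separate, relaxed molecules of the two sides at ωB97M-V/def2-TZVP//B3LYP-D3(BJ)/def2-SVP in the gas phase came out 1.7 kcal/mol too low, which counts as a hit. The path has a reaction energy of -2.1 kcal/mol in electronic energy between the minima at the two ends of the path at ωB97M-V/def2-TZVP//B3LYP-D3(BJ)/def2-SVP in the gas phase. The calculation also gives a reaction energy of -2.7 kcal/mol in electronic energy between the minima at the two ends of the path at B3LYP-D3(BJ)/def2-SVP in the gas phase.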